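Begin with the groups on the reacting atoms, as drawn in `c1cncc(/[CH:6]=[CH:8]/[CH2:7][B:5]2OCCO2)c1>>c1cncc([C@@H:6]([CH:8]=[CH2:7])[B:5]2OCCO2)c1`. As drawn, from left to right, this step is a 1,3-borotropic shift of an allylboron compound. What do you have on the left? The reactant `[CH:8](=[CH:6]\c1cccnc1)/[CH2:7][B:5]1OCCO1` is a single molecule, and every change stays inside it. Its boron atom, B5, carries two oxygens, and a two-carbon bridge ties these oxygens together, so boron sits in a five-membered ring of boron, two oxygens and two carbons: a cyclic boronic ester. The third substituent on B5 is C7, a methylene carbon with two hydrogens. C7 is joined to C8, and C8 carries one hydrogen and a double bond to C6. And what sits on C6? You find one hydrogen and a pyridine ring, with one ring carbon between its nitrogen and the point of attachment. The pyridine ring and C7 stand trans across the double bond as drawn. So the chain C6, C8, C7 has the pyridine ring at one end and boron at the other. Which bonds change? The bond B5-C6 forms and B5-C7 breaks. C7-C8 rises to a double bond, and C8-C6 drops to a single bond. The boron ring and the pyridine ring stay as drawn. Where does that leave you? In the product `[CH2:7]=[CH:8][C@@H:6]([B:5]1OCCO1)c1cccnc1`, C6 is a stereocentre, drawn with one definite configuration, and it bears hydrogen, the pyridine ring, boron and C8. C7 is now a terminal methylene end.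

On geometries from B3LYP-D3(BJ)/def2-SVP throughout: electronic energies in the gas phase, with barriers from the reactant at its lowest located minimum. Between B3LYP/def2-SVP and B3LYP-D3(BJ)/def2-SVP this step's barrier moves by -2.5 kcal/mol: from 44.5 kcal/mol to 42.0 kcal/mol. Among the 87 steps of its class computed alike the median move is -2.5 kcal/mol; between -3.1 kcal/mol and -1.6 kcal/mol lie eight of ten: this step lies inside that span. In eight of ten or more of these steps the class's median, added to the barrier at B3LYP/def2-SVP, gave the barrier at B3LYP-D3(BJ)/def2-SVP to within 0.9 kcal/mol: on a next step of the class computed alike allow for that much. For this step the sum is 42.0 kcal/mol and the barrier at B3LYP-D3(BJ)/def2-SVP 42.0 kcal/mol: 0.0 kcal/mol apart, within the allowance; taken as it is, the barrier at B3LYP/def2-SVP misses that at B3LYP-D3(BJ)/def2-SVP by 2.5 kcal/mol; this step is itself among the 87 steps counted.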